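`C[N-:7][N+:8]#[C:5]C(F)(F)F.CC(=O)OC[C:1]#[C:2]C`

Two bonds have to be made, C5-C1 and N7-C2, in this reaction: `C[N-:7][N+:8]#[C:5]C(F)(F)F.CC(=O)OC[C:1]#[C:2]C>>CC(=O)OC[c:1]1[c:5](C(F)(F)F)[n:8][n:7](C)[c:2]1C`. As drawn, from left to right, this step is a 1,3-dipolar cycloaddition of a nitrile imine to an alkyne.

And which bonds have to be broken? No atom leaves its partner here: the C5-N8 triple bond of the drawing and the C1-C2 triple bond of the alkyne both become ring bonds of the product. What do you have in `C[N-:7][N+:8]#[C:5]C(F)(F)F`? You have a chain of three atoms, N7, N8 and C5. N7 carries the negative charge and a methyl group, N8 carries the positive charge and no substituent, and C5 carries the trifluoromethyl group. And what about the partner, `C[C:2]#[C:1]COC(C)=O`? Its triple bond joins C1 and C2. C2 carries a methyl group, while C1 carries a methylene group, and that methylene is bonded to the oxygen of an acetate ester. You can see that the two ends of the alkyne carry different groups, and the drawing pairs the methylene end with C5 and the methyl end with N7. What comes out? You get `CC(=O)OC[c:1]1[c:5](C(F)(F)F)[n:8][n:7](C)[c:2]1C`, a neutral molecule as drawn, with a five-membered ring made up of C1, C5, N8, N7 and C2, in which the two nitrogens are neighbours and N8 still has no substituent.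

Barriers are heights above the separated molecules; every barrier here is an electronic energy at B3LYP-D3(BJ)/def2-SVP; nothing was optimised in a solvent model: the gas-phase geometries are kept, and the energy in such a model is computed on them as they are. For this step a barrier of 3.3 kcal/mol in the gas phase stands beside one of 5.3 kcal/mol in a conductor-like polarizable continuum model of acetonitrile; the shift with the change of medium is +2.0 kcal/mol. Taking the 341 counted steps of the class together, this change of medium moves the barrier by +2.1 kcal/mol in the median; +1.3 kcal/mol to +3.1 kcal/mol covers eight of ten steps; this step is one of the counted; it lies within that span. Turning to a further step of this class, the estimate of the barrier in the conductor-like model of acetonitrile is the value in the gas phase plus 2.1 kcal/mol, plus or minus 1.0 kcal/mol, the span's greatest distance from the median; the margin is on the shift alone, not on how true the continuum model is. Taking this step as the case, 3.3 kcal/mol plus 2.1 kcal/mol is 5.4 kcal/mol; the calculation in the conductor-like model of acetonitrile gives 5.3 kcal/mol, so that 0.1 kcal/mol lies between the two, inside the margin; had nothing been added, 2.0 kcal/mol would lie between the two.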